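`N#C[C:8]1(C#N)[CH2:1][N:5]1c1c(F)c(F)c(F)c(F)c1F>>N#C[C-:8](C#N)[N+:5](c1c(F)c(F)c(F)c(F)c1F)=[CH2:1]`

`N#Cc1cccc([N:5]2[CH2:1][C:8]2(C#N)C#N)c1>>N#Cc1cccc([N+:5](=[CH2:1])[C-:8](C#N)C#N)c1`

The two reactions drawn here belong to one class: read from left to right, each is a ring opening of an aziridine to an azomethine ylide.

The single change between the two structures is the aryl group on N5: the pentafluorophenyl member carries a pentafluorophenyl group at that nitrogen, and the 3-cyanophenyl member carries a 3-cyanophenyl group. In the pentafluorophenyl group, fluorine atoms occupy all five free positions of the benzene ring. In the 3-cyanophenyl group, those five positions carry one cyano group, meta to the ring carbon bonded to N5, and four hydrogens. Each reactant is an aziridine, a three-membered ring of one nitrogen and two carbons. Of these ring atoms, C1 is a methylene carbon, C8 bears two cyano groups, and N5 is bonded to both. In both members the C8-C1 bond breaks and the ring opens; no bond forms. N5-C1 rises to a double bond, and N5 stays attached to C8 by a single bond. The changed group sits on N5, which is one end of the bond that rises to a double bond and the neighbour of both ends of the bond that breaks. Each product is an open-chain azomethine ylide, with a formal positive charge on N5 and a formal negative charge on C8, and the aryl group stays on N5.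

For either member a barrier is the height above the reactant at its lowest located minimum; the numbers compared are barriers at B3LYP-D3(BJ)/def2-SVP in the gas phase; no structure is optimised anew for the other kind of energy: geometries and harmonic frequencies are those of B3LYP-D3(BJ)/def2-SVP; gaps of 1.0 kcal/mol or less are left uncalled; for the free energies every molecule counts as an ideal gas at 1 atm and 298.15 K.

In electronic energy, the pentafluorophenyl member has a barrier of 29.2 kcal/mol and the 3-cyanophenyl member one of 25.2 kcal/mol: the 3-cyanophenyl member has the lower one, by 4.0 kcal/mol.

In free energy the barrier is 26.9 kcal/mol for the pentafluorophenyl member and 23.5 kcal/mol for the 3-cyanophenyl member: the two lie 3.4 kcal/mol apart, and the 3-cyanophenyl member has the lower barrier.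

From electronic energy to free energy the pentafluorophenyl member's barrier moves by -2.3 kcal/mol and the 3-cyanophenyl member's by -1.7 kcal/mol: the gap (the 3-cyanophenyl member's barrier less the pentafluorophenyl member's) goes from -4.0 kcal/mol to -3.4 kcal/mol and so moves by 0.6 kcal/mol.

Taking the counted pairs of the class together, 90 pairs of 50 reactions, a single barrier moves by a median of 1.6 kcal/mol, the gap of a pair by a median of 0.1 kcal/mol, signs left aside; eight of ten gaps keep within 0.2 kcal/mol; among the 16 pairs with a called gap in electronic energy the order is the same in free energy for 14, the other way round for none and too close to call for 2; the count holds this pair too.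

Should a further pair of this class come up, the gap in electronic energy carries over to free energy as it is, within 0.2 kcal/mol in eight cases of ten; a single barrier is another matter: its median move, 1.6 kcal/mol, is at least twice the gap's, 0.1 kcal/mol; these numbers are on the change of the kind of energy alone, not on how true the harmonic treatment is.

This pair's own move of the gap, 0.6 kcal/mol, lies beyond the 0.2 kcal/mol of eight in ten; the order of the two holds, with the 3-cyanophenyl member the lower in electronic energy as in free energy.

How often such an estimate holds was counted on some computed cases of the class; for further cases it may hold less often.

On the same geometries the more reliable ωB97M-V/def2-TZVP gives electronic barriers of 38.5 kcal/mol for the pentafluorophenyl member and 33.4 kcal/mol for the 3-cyanophenyl member.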